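`CCC[C:7]#[N+:8][S-:4].c1coc([CH:6]=[CH2:1])c1>>CCC[C:7]1=[N:8][S:4][C@@H:6](c2ccco2)[CH2:1]1`

`CCC[C:7]#[N+:8][S-:4].CS[CH:6]=[CH2:1]>>CCC[C:7]1=[N:8][S:4][C@H:6](SC)[CH2:1]1`

One class holds both reactions shown: taken from left to right as drawn, either one is a 1,3-dipolar cycloaddition of a nitrile sulfide to an alkene.

One thing is changed between the two reactions: the group on C6. In the 2-furyl member it is a furan ring, joined through its carbon next to the ring oxygen; in the methylthio member it is a sulfur carrying a methyl. The left-hand side of each reaction holds two separate molecules. One is the nitrile sulfide, the same in both members: a propyl chain on C7, a triple bond C7-N8, and S4 on N8, with a formal plus charge on N8 and a formal minus charge on S4. The other is the alkene, with its double bond C1-C6, C1 being a methylene end and C6 carrying the group. The right-hand side of each holds one molecule, a five-membered ring of C7, N8, S4, C6 and C1, with no formal charges. It has two bonds that the left-hand side lacks, C7-C1 and S4-C6. No bond is gone outright: C1-C6 drops to a single bond, and C7-N8, triple on the left, is double on the right. The changed group sits directly on C6, an atom whose bonds change: on the left at one end of the double bond, on the right on the ring carbon between S4 and C1.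

A reaction energy is, for both members, the difference between the separate, relaxed molecules of the two sides, left-hand side subtracted from right-hand side; neither the kind of energy nor the level changes: each number is an electronic reaction energy at B3LYP-D3(BJ)/def2-SVP; reaction energies are ranked with their signs, the more negative being the lower, and not ranked at 1.0 kcal/mol or less apart; structures are not part of the comparison: reactants and products are the gas-phase ones in both media.

In the gas phase, -39.9 kcal/mol is computed as the reaction energy of the 2-furyl member, -45.5 kcal/mol as that of the methylthio member: the methylthio member is lower in reaction energy by 5.6 kcal/mol.

The 2-furyl member's reaction energy in a conductor-like polarizable continuum model of toluene amounts to -38.7 kcal/mol, the methylthio member's to -43.9 kcal/mol; the difference comes to 5.2 kcal/mol, and the lower value belongs to the methylthio member.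

Run the methylthio member's reaction forwards and the 2-furyl member's backwards, on paper: the energy of that exchange is the methylthio member's reaction energy less the 2-furyl member's.

The step from the gas phase to the conductor-like model of toluene changes the reaction energy of the 2-furyl member by +1.2 kcal/mol and that of the methylthio member by +1.6 kcal/mol; with its sign, the difference is -5.6 kcal/mol before and -5.2 kcal/mol after the change, 0.4 kcal/mol apart.

For 1,131 pairs from 621 reactions of the class, the median sizes are 1.4 kcal/mol for the shift of a reaction energy and 0.4 kcal/mol for the change of a difference; in eight pairs out of ten the change stays at 0.8 kcal/mol or less; of 879 pairs with a lower member in the gas phase, that member is still the lower in the conductor-like model of toluene in 854, the other one in 1, and the call is too close in 24; this pair was itself counted.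

On a further pair from this class, no correction is applied: the difference in the gas phase is taken over in the conductor-like model of toluene, and eight times out of ten that misses by 0.8 kcal/mol or less; in 854 of the 879 ranked pairs the lower member stays the same; for a single reaction energy the median shift is 1.4 kcal/mol, two times the difference's 0.4 kcal/mol or more; the 0.8 kcal/mol reflects how the differences scatter, not how accurate the continuum model is.

This pair: a change of 0.4 kcal/mol in the difference, within the 0.8 kcal/mol that covers eight pairs in ten; in the gas phase as in the conductor-like model of toluene, the lower reaction energy belongs to the methylthio member.

How often such an estimate holds was counted on some computed cases of the class; for further cases it may hold less often.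

With the geometries unchanged, a better level, ωB97M-V/def2-TZVP, gives gas-phase reaction energies of -47.5 kcal/mol for the 2-furyl member and -51.4 kcal/mol for the methylthio member.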